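The question: what does "the barrier" of the step `CO[Si:1]OC.Clc1ccccc1[SiH3:7]>>CO[SiH:1](OC)[SiH2:7]c1ccccc1Cl` mean, given that one saddle point can be quoted as several correct numbers?

Three bonds change: Si1-Si7 forms, Si1-H7 forms and Si7-H7 breaks. In the first reactant, Si1 carries two methoxy groups and nothing else. In the second, Si7 is bonded to a benzene ring with a chlorine on the neighbouring ring carbon, and it holds three hydrogens, of which H7 is one. In the product, Si1 holds both methoxy groups, Si7 and the former H7, while Si7 keeps the ring and two hydrogens. The step drawn here, read from left to right, is an insertion of a silylene into the Si-H bond of a hydrosilane.

Two questions are open. From which starting point is the barrier counted? And what becomes of the number when the structures stay as they are and the method of calculating the energy changes?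

Any answer needs a convention, and here it is this: the level is ωB97M-V/def2-TZVP//B3LYP-D3(BJ)/def2-SVP in the gas phase, the energies are given in electronic energy and a barrier is counted from the separated molecules, unless something else is named. On that footing, the calculation gives a barrier of 25.6 kcal/mol in electronic energy above the separated molecules at ωB97M-V/def2-TZVP//B3LYP-D3(BJ)/def2-SVP in the gas phase.

The two partners also form a complex, the minimum at the reactant end of the path, and this offers a starting point of its own. From there the step has a barrier of 32.8 kcal/mol in electronic energy above the complex of the two partners at ωB97M-V/def2-TZVP//B3LYP-D3(BJ)/def2-SVP in the gas phase.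

How far apart do the two starting points lie at the level that produced the geometries? Counted from the complex of the two partners the barrier in electronic energy at B3LYP-D3(BJ)/def2-SVP in the gas phase is 11.5 kcal/mol higher than counted from the separated molecules. Keep basis-set superposition in mind: with a double-zeta basis, partners that sit close use each other's basis functions, so the complex and the saddle point both come out a few kcal/mol too low relative to the separated molecules.

Now to the second question. The geometries stay fixed throughout this comparison, and only the energy evaluation is exchanged. Keeping the structures of the saddle point and of the minima on both sides as B3LYP-D3(BJ)/def2-SVP gave them, the barrier in electronic energy above the separated molecules in the gas phase is 24.2 kcal/mol at B3LYP-D3(BJ)/def2-SVP, 34.4 kcal/mol at B3LYP/6-31G(d), 25.5 kcal/mol at B3LYP-D3(BJ)/6-31G(d), 24.0 kcal/mol at ωB97X-D/def2-TZVP and 25.6 kcal/mol at ωB97M-V/def2-TZVP.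

Each exchange can also be read as a shift against the geometry's own level. The comparison with the oldest entry on that list comes out like this: in electronic energy in the gas phase, the change from B3LYP-D3(BJ)/def2-SVP to B3LYP/6-31G(d)//B3LYP-D3(BJ)/def2-SVP raises the barrier, counted from the separated molecules, by 10.2 kcal/mol. A second comparison runs along the same lines: in electronic energy in the gas phase, the change from B3LYP-D3(BJ)/def2-SVP to B3LYP-D3(BJ)/6-31G(d)//B3LYP-D3(BJ)/def2-SVP raises the barrier, counted from the separated molecules, by 1.3 kcal/mol. For the third comparison, in electronic energy in the gas phase, the change from B3LYP-D3(BJ)/def2-SVP to ωB97X-D/def2-TZVP//B3LYP-D3(BJ)/def2-SVP moves the barrier, counted from the separated molecules, by 0.2 kcal/mol: the two values count as about the same.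

What remains is where the step leads. The step ends with a reaction energy of -20.3 kcal/mol in electronic energy between the minima at the two ends of the path at ωB97M-V/def2-TZVP//B3LYP-D3(BJ)/def2-SVP in the gas phase. It also has a reaction energy of -18.6 kcal/mol in electronic energy between the minima at the two ends of the path at B3LYP-D3(BJ)/def2-SVP in the gas phase.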